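What can be read off before any energy is named? In `COC[N:5]=[N+:1]=[N-:6]` the chain runs from N5 through N1 to N6. N5 carries a methylene group with a methoxy group on it, N1 has a formal positive charge and N6 a formal negative one. In `C[C:4]#[C:3]c1ccco1` the triple bond joins C4 and C3: C4 carries a methyl group, C3 a furan ring. The reaction as drawn is `COC[N:5]=[N+:1]=[N-:6].C[C:4]#[C:3]c1ccco1>>COC[n:5]1[n:1][n:6][c:3](-c2ccco2)[c:4]1C`. As drawn, from left to right, this step is a 1,3-dipolar cycloaddition of an azide to an alkyne. Two bonds form, N5-C4 and N6-C3. The drawn product `COC[n:5]1[n:1][n:6][c:3](-c2ccco2)[c:4]1C` holds a new ring of five atoms, with the furan ring on C3, the methyl group on C4 and the methoxymethyl group on N5.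

How high is the barrier of this step, and what exactly does that word name? Which kind of energy, which zero and which level stand behind a figure? These terms have to be stated before any figure can be weighed. Here the level is ωB97M-V/def2-TZVP//B3LYP-D3(BJ)/def2-SVP in the gas phase, energies are told in electronic energy and a barrier is measured from the separated molecules, save where something else is named. In these terms the step has a 19.1 kcal/mol barrier at ωB97M-V/def2-TZVP//B3LYP-D3(BJ)/def2-SVP in the gas phase, in electronic energy, above the separated molecules.

Is a bare electronic energy all that has to be known? Zero-point energy is the next term to ask about, and with it the step has a 20.0 kcal/mol barrier at ωB97M-V/def2-TZVP//B3LYP-D3(BJ)/def2-SVP in the gas phase, in electronic energy with zero-point energy, above the separated molecules. At B3LYP-D3(BJ)/def2-SVP in the gas phase, electronic energy with zero-point energy in place of electronic energy moves the barrier, counted from the separated molecules, by 0.9 kcal/mol: the two values count as about the same. What of enthalpy? The calculation yields a 19.4 kcal/mol barrier at ωB97M-V/def2-TZVP//B3LYP-D3(BJ)/def2-SVP in the gas phase, in enthalpy, above the separated molecules. At B3LYP-D3(BJ)/def2-SVP in the gas phase, enthalpy in place of electronic energy moves the barrier, counted from the separated molecules, by 0.3 kcal/mol: the two values count as about the same.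

What happens on the way to free energy? The same saddle point now carries a 33.4 kcal/mol barrier at ωB97M-V/def2-TZVP//B3LYP-D3(BJ)/def2-SVP in the gas phase, in free energy (harmonic, 1 atm), above the separated molecules. At B3LYP-D3(BJ)/def2-SVP in the gas phase, free energy (harmonic, 1 atm) in place of electronic energy raises the barrier, counted from the separated molecules, by 14.3 kcal/mol. The low modes are a further choice, and the treatment after Grimme brings a 33.8 kcal/mol barrier at ωB97M-V/def2-TZVP//B3LYP-D3(BJ)/def2-SVP in the gas phase, in free energy (low modes after Grimme, 1 atm), above the separated molecules.

One question remains within free energy: what amount of each species is assumed? A standard state is the reference amount of each species in a free energy: a fixed pressure for a gas, a fixed concentration for a dissolved species. On the molar scale the harmonic treatment comes to a 31.5 kcal/mol barrier at ωB97M-V/def2-TZVP//B3LYP-D3(BJ)/def2-SVP in the gas phase, in free energy (harmonic, 1 M), above the separated molecules. The treatment after Grimme on that scale comes to a 31.9 kcal/mol barrier at ωB97M-V/def2-TZVP//B3LYP-D3(BJ)/def2-SVP in the gas phase, in free energy (low modes after Grimme, 1 M), above the separated molecules.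

And the level of theory: what does each method say about the same structures? On the geometries optimised at B3LYP-D3(BJ)/def2-SVP, the saddle point's and those of the minima on both sides, the barrier in electronic energy above the separated molecules in the gas phase comes to 13.6 kcal/mol at B3LYP-D3(BJ)/def2-SVP, 12.7 kcal/mol at B3LYP-D3(BJ)/6-31G(d), 17.7 kcal/mol at B3LYP-D3(BJ)/def2-TZVP, 18.9 kcal/mol at ωB97X-D/6-311+G(d,p) and 19.1 kcal/mol at ωB97M-V/def2-TZVP. How far does each stand from the level of the geometries? One comparison keeps the functional and exchanges the basis set, and going from B3LYP-D3(BJ)/def2-SVP to B3LYP-D3(BJ)/6-31G(d)//B3LYP-D3(BJ)/def2-SVP, in electronic energy in the gas phase, moves the barrier, counted from the separated molecules, by 0.9 kcal/mol: the two values count as about the same. A second comparison does likewise, and going from B3LYP-D3(BJ)/def2-SVP to B3LYP-D3(BJ)/def2-TZVP//B3LYP-D3(BJ)/def2-SVP, in electronic energy in the gas phase, raises the barrier, counted from the separated molecules, by 4.1 kcal/mol. A third exchanges functional and basis set, and going from B3LYP-D3(BJ)/def2-SVP to ωB97X-D/6-311+G(d,p)//B3LYP-D3(BJ)/def2-SVP, in electronic energy in the gas phase, raises the barrier, counted from the separated molecules, by 5.3 kcal/mol.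

Where does the step lead? The step has a -67.0 kcal/mol reaction energy at ωB97M-V/def2-TZVP//B3LYP-D3(BJ)/def2-SVP in the gas phase, in electronic energy, between the minima at the two ends of the path. The path shows a -64.2 kcal/mol reaction energy at B3LYP-D3(BJ)/def2-SVP in the gas phase, in electronic energy, between the minima at the two ends of the path.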